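In this case the groups next to the reacting atoms can be read straight from the drawing: `CC(C)(C)[N+:2](=[CH2:7])[O-:3].NC(=O)[CH:1]=[CH2:4]>>CC(C)(C)[N:2]1[CH2:7][C@H:1](C(N)=O)[CH2:4][O:3]1`. In the first partner, N2 carries a tert-butyl group and a formal positive charge; it is double-bonded to the methylene carbon C7 and single-bonded to O3, which carries a formal negative charge. In the second partner, C1 bears the carbamoyl group and one hydrogen, and it is double-bonded to the methylene carbon C4. As drawn, from left to right, this step is a 1,3-dipolar cycloaddition of a nitrone to an alkene.

The right-hand side of the drawing is a neutral ring of five atoms, N2, C7, C1, C4 and O3 in that order, with the tert-butyl group still on N2 and the carbamoyl group still on C1, which is drawn as a stereocentre. Two bonds form: C7-C1 and O3-C4. C7-N2 drops to a single bond, and C1-C4 drops to a single bond. C7 thus ends up joined to the carbon that bears the carbamoyl group, and O3 to the methylene carbon C4. The transition state on this path is exo, with the carbamoyl group as reference, and s-trans at the carbonyl group on C1.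

The drawing fixes which atoms change partners. It leaves open how the energy runs between the two sides, where the saddle point lies on that way, and how the two new bonds share out their change.

Unless something else is named, an energy here is an electronic energy at B3LYP-D3(BJ)/def2-SVP in the gas phase and a barrier is counted from the complex of the two partners. Bond orders are Wiberg bond orders in the IAO basis.

The atoms to watch are the pairs C7 with C1 and O3 with C4. 2% into the stretch of the path in which the bonds change, the electronic energy at B3LYP-D3(BJ)/def2-SVP in the gas phase stands at 7.7 kcal/mol above the complex of the two partners; C7-C1 is 2.87 Å long (bond order 0.04), O3-C4 is 2.55 Å long (0.07).

Where does the transition state lie? 56% of the stretch of the path in which the bonds change lies before the transition state. How high does it stand? The calculation gives an 18.1 kcal/mol barrier at B3LYP-D3(BJ)/def2-SVP in the gas phase, in electronic energy, above the complex of the two partners. Beside it stands an 18.8 kcal/mol barrier at ωB97M-V/def2-TZVP//B3LYP-D3(BJ)/def2-SVP in the gas phase, in electronic energy, above the complex of the two partners. How far have the forming bonds come at that saddle point? At the transition state the two forming bonds stand, on average, at 42% of their change in bond order; under 40% counts as early and over 60% as late, so it is central; the per cent of the stretch measures something else, the place on the way.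

Do C7-C1 and O3-C4 change together, or one after the other? Along the path O3-C4 and C7-C1 change together. Read bond by bond, C7-C1 reaches half of its change at 62% of the stretch of the path in which the bonds change, and O3-C4 reaches half of its change at 60% of that stretch. As for the profile, the path has a single stage.

Beyond the saddle point, the bonds to read are again C7-C1 and O3-C4. 77% into the stretch of the path in which the bonds change, the electronic energy at B3LYP-D3(BJ)/def2-SVP in the gas phase stands at 10.2 kcal/mol above the complex of the two partners; C7-C1 is 1.88 Å long (bond order 0.72), O3-C4 is 1.77 Å long (0.71). The point at 77% of that stretch is not the path's end: its energy stands 29.7 kcal/mol above the minimum at the product end of the path. The step as a whole carries a reaction energy of -19.5 kcal/mol at B3LYP-D3(BJ)/def2-SVP in the gas phase, in electronic energy, between the minima at the two ends of the path.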